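What sits on the reacting atoms? In `O=[C:9]=[CH:8]F` a fluorine stands on C8, and C8 is double-bonded to C9, which carries the ketene oxygen. In `N#Cc1cccc([CH:4]=[O:2])c1` the carbonyl carbon C4 bears a hydrogen and hangs on a benzene ring, with a cyano group meta to it. The step as drawn is `O=[C:9]=[CH:8]F.N#Cc1cccc([CH:4]=[O:2])c1>>N#Cc1cccc([C@H:4]2[C@@H:8](F)[C:9](=O)[O:2]2)c1`. As drawn, from left to right, this step is a [2+2] cycloaddition of a ketene with a carbonyl compound to a beta-lactone. The drawn product carries a four-membered ring. C8-C4 forms and C9-O2 forms, while C8-C9 drops to a single bond and C4-O2 drops to a single bond.

What would these groups do to the climb, judged from the structures alone? The forecaster reasoned that the fluorine on C8 would help the oxygen attack at C9 and would weaken C8 as a nucleophile toward C4. It reasoned that the cyano group would help the carbon-carbon bond and would make O2 a poorer donor. The forecaster expected a charge-separated transition state with no Lewis acid or polar medium to stabilise it. The forecaster thought that the four-membered ring and the lost conjugation would add to the barrier. For the whole step, the forecaster reasoned that trading two pi bonds for two sigma bonds would be strongly exothermic, and that the ring and the lost conjugation would pay back part of that.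

Before any figure means anything, one thing has to be pinned down: which energy is meant. The level is ωB97M-V/def2-TZVP//B3LYP-D3(BJ)/def2-SVP in the gas phase and the energies are given in electronic energy, unless something else is named; a barrier is counted from the separated molecules. Now the question itself: how high is the saddle point? The calculation gives a barrier of 13.1 kcal/mol in electronic energy above the separated molecules at ωB97M-V/def2-TZVP//B3LYP-D3(BJ)/def2-SVP in the gas phase. The blind forecast of 24.0 kcal/mol for the barrier in electronic energy above the separated molecules at ωB97M-V/def2-TZVP//B3LYP-D3(BJ)/def2-SVP in the gas phase came out 10.9 kcal/mol too high.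

Does that height depend on the method? Keeping the geometries fixed settles the question. With the saddle point and the minima on both sides kept as optimised at B3LYP-D3(BJ)/def2-SVP, the barrier in electronic energy above the separated molecules in the gas phase comes to 7.9 kcal/mol at B3LYP-D3(BJ)/def2-SVP, 10.4 kcal/mol at B3LYP-D3(BJ)/def2-TZVP, 11.1 kcal/mol at M06-2X/6-31G(d), 14.8 kcal/mol at ωB97X-D/def2-TZVP and 13.1 kcal/mol at ωB97M-V/def2-TZVP. How large is each move away from the level of the geometry? Here, going from B3LYP-D3(BJ)/def2-SVP to B3LYP-D3(BJ)/def2-TZVP//B3LYP-D3(BJ)/def2-SVP, in electronic energy in the gas phase, raises the barrier, counted from the separated molecules, by 2.5 kcal/mol. Next, going from B3LYP-D3(BJ)/def2-SVP to M06-2X/6-31G(d)//B3LYP-D3(BJ)/def2-SVP, in electronic energy in the gas phase, raises the barrier, counted from the separated molecules, by 3.2 kcal/mol. Lastly, going from B3LYP-D3(BJ)/def2-SVP to ωB97X-D/def2-TZVP//B3LYP-D3(BJ)/def2-SVP, in electronic energy in the gas phase, raises the barrier, counted from the separated molecules, by 6.9 kcal/mol.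

What remains to be known is where the step leads. The path ends with a -36.6 kcal/mol reaction energy in electronic energy between the minima at the two ends of the path at ωB97M-V/def2-TZVP//B3LYP-D3(BJ)/def2-SVP in the gas phase. The same minima show a -33.0 kcal/mol reaction energy in electronic energy between the minima at the two ends of the path at B3LYP-D3(BJ)/def2-SVP in the gas phase. The two sides also show a -41.3 kcal/mol reaction energy in electronic energy between the separate, relaxed molecules of the two sides at ωB97M-V/def2-TZVP//B3LYP-D3(BJ)/def2-SVP in the gas phase. The blind forecast of -26.0 kcal/mol for the reaction energy in electronic energy between the separate, relaxed molecules of the two sides at ωB97M-V/def2-TZVP//B3LYP-D3(BJ)/def2-SVP in the gas phase came out 15.3 kcal/mol too high.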